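For `CC(=O)[N-:1]/[N+:2](C)=[N:9]/C.N#CC[CH:5]=[CH2:4]>>CC(=O)[N:1]1[N:2](C)[N:9](C)[C@H:5](CC#N)[CH2:4]1`, the bonds to make are N9-C5 and N1-C4. Nothing breaks outright. N9-N2 drops to a single bond, and C5-C4 drops to a single bond. As drawn, from left to right, this step is a 1,3-dipolar cycloaddition of an azimine to an alkene.

Reading the left side: the azimine carries the acetyl group on N1 and methyl groups on N2 and N9, with the negative formal charge on N1 and the positive one on N2. In the alkene, C5 bears the cyanomethyl group and C4 is the methylene end. So N1 ends up joined to the methylene end, and N9 to the carbon with the cyanomethyl group. On the right, N1, N2, N9, C5 and C4 make up a five-membered ring, and the methyl groups stay on N2 and N9.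

The saddle point of this step has the exo shape. It and the minima on both sides were optimised at B3LYP-D3(BJ)/def2-SVP, and every other level in these notes is a single point on those structures. Two questions for later me. How high is the barrier at the level of the geometry, and what is the reaction energy there? How far do those two numbers differ from level to level?

Convention for these notes: unless something else is named, an energy here is an electronic energy at B3LYP-D3(BJ)/def2-SVP in the gas phase and a barrier is counted from the separated molecules.

The step has a barrier that comes to 3.5 kcal/mol in electronic energy above the separated molecules at B3LYP-D3(BJ)/def2-SVP in the gas phase. Between its two sides lies a reaction energy of -49.6 kcal/mol in electronic energy between the separate, relaxed molecules of the two sides at B3LYP-D3(BJ)/def2-SVP in the gas phase.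

Now the same functional with another basis set. The step has a barrier that comes to 9.4 kcal/mol in electronic energy above the separated molecules at B3LYP-D3(BJ)/def2-TZVP//B3LYP-D3(BJ)/def2-SVP in the gas phase, and its two sides are separated by a reaction energy of -39.9 kcal/mol in electronic energy between the separate, relaxed molecules of the two sides at B3LYP-D3(BJ)/def2-TZVP//B3LYP-D3(BJ)/def2-SVP in the gas phase. What is the shift in the barrier? Set against B3LYP-D3(BJ)/def2-SVP, B3LYP-D3(BJ)/def2-TZVP//B3LYP-D3(BJ)/def2-SVP raises the barrier, counted from the separated molecules, by 5.9 kcal/mol; both barriers are in electronic energy in the gas phase.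

Next, that basis set stays and the functional changes. This level gives the step a barrier that comes to 7.4 kcal/mol in electronic energy above the separated molecules at PBE0-D3(BJ)/def2-TZVP//B3LYP-D3(BJ)/def2-SVP in the gas phase. Its two sides are separated by a reaction energy of -49.3 kcal/mol in electronic energy between the separate, relaxed molecules of the two sides at PBE0-D3(BJ)/def2-TZVP//B3LYP-D3(BJ)/def2-SVP in the gas phase. And the shift? Set against B3LYP-D3(BJ)/def2-SVP, PBE0-D3(BJ)/def2-TZVP//B3LYP-D3(BJ)/def2-SVP raises the barrier, counted from the separated molecules, by 3.9 kcal/mol; both barriers are in electronic energy in the gas phase.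

Then one functional with two basis sets, starting with M06-2X/6-311+G(d,p). The step has a barrier that comes to 8.1 kcal/mol in electronic energy above the separated molecules at M06-2X/6-311+G(d,p)//B3LYP-D3(BJ)/def2-SVP in the gas phase, with a reaction energy of -52.2 kcal/mol in electronic energy between the separate, relaxed molecules of the two sides at M06-2X/6-311+G(d,p)//B3LYP-D3(BJ)/def2-SVP in the gas phase. The shift for this level: set against B3LYP-D3(BJ)/def2-SVP, M06-2X/6-311+G(d,p)//B3LYP-D3(BJ)/def2-SVP raises the barrier, counted from the separated molecules, by 4.6 kcal/mol; both barriers are in electronic energy in the gas phase.

Keeping that functional and moving to the other basis set, the step has a barrier that comes to 11.0 kcal/mol in electronic energy above the separated molecules at M06-2X/def2-TZVP//B3LYP-D3(BJ)/def2-SVP in the gas phase. Its two sides are separated by a reaction energy of -48.8 kcal/mol in electronic energy between the separate, relaxed molecules of the two sides at M06-2X/def2-TZVP//B3LYP-D3(BJ)/def2-SVP in the gas phase. Again the shift: set against B3LYP-D3(BJ)/def2-SVP, M06-2X/def2-TZVP//B3LYP-D3(BJ)/def2-SVP raises the barrier, counted from the separated molecules, by 7.5 kcal/mol; both barriers are in electronic energy in the gas phase.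

One level remains in my notes. The step has a barrier that comes to 11.7 kcal/mol in electronic energy above the separated molecules at ωB97X-D/def2-TZVP//B3LYP-D3(BJ)/def2-SVP in the gas phase, and its two sides are separated by a reaction energy of -49.3 kcal/mol in electronic energy between the separate, relaxed molecules of the two sides at ωB97X-D/def2-TZVP//B3LYP-D3(BJ)/def2-SVP in the gas phase. The final shift to write down: set against B3LYP-D3(BJ)/def2-SVP, ωB97X-D/def2-TZVP//B3LYP-D3(BJ)/def2-SVP raises the barrier, counted from the separated molecules, by 8.2 kcal/mol; both barriers are in electronic energy in the gas phase.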